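`COC(=O)C[S@:4](=O)[O:6][CH2:3][C:2]#[CH:8]`

Does sulfur reach C8 before O6 has let go of C3? The step as drawn is `COC(=O)C[S@:4](=O)[O:6][CH2:3][C:2]#[CH:8]>>COC(=O)C[S@@:4](=O)([CH:8]=[C:2]=[CH2:3])=[O:6]`. The step drawn here, read from left to right, is a [2,3] rearrangement of a propargyl sulfinate to an allenyl sulfone.

Start with the left side. S4 carries a terminal oxygen, a methylene carbon bearing the methyl ester group, and O6. O6 links S4 to C3, and C3 is joined to C2, which is triple-bonded to C8, the alkyne end with one hydrogen. On the right, S4 is bonded to C8, and O6 is a second terminal oxygen on sulfur. The C8-S4 bond forms and the C3-O6 bond breaks. C2-C3 rises to a double bond, O6-S4 rises to a double bond, and the C8-C2 triple bond is drawn double on the right.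

What has to be known next? Does anything lie between the two ends, how long are the two bonds at the saddle point, and how far has each come? Along the path the bonds change in one stage. At the transition state the reacting atoms form a ring of five atoms, with lengths of 1.93 Å for C8-S4 and 1.61 Å for C3-O6 at the transition state. The new bond to sulfur ends at a C8-S4 distance of 1.80 Å at the product end of the path. The carbon-oxygen bond starts from a C3-O6 distance of 1.43 Å at the reactant end of the path.

Lengths alone leave the progress of each bond open. Here, by bond order is meant the Wiberg bond order in the IAO basis, by charge the IAO charge, at B3LYP-D3(BJ)/def2-SVP. C8-S4 stands at 83% of its change in bond order at the transition state, and C3-O6 stands at 26% of its change in bond order. Along the path C8-S4 changes before C3-O6. The two forming and breaking bonds have made 55% of their change in bond order on average at the transition state, and this is a central transition state.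

What happens to the charge at the atoms joining up? S4 holds 1.25 e on S4 at the reactant end of the path, against 1.66 e on S4 at the transition state. C8 holds -0.20 e on C8 at the reactant end of the path, against -0.35 e on C8 at the transition state.

How high is the climb? Unless the sentence names something else, read every energy as electronic energy at ωB97X-D/def2-TZVP on geometries from B3LYP-D3(BJ)/def2-SVP in the gas phase and every barrier as measured from the minimum at the reactant end of the path. The calculation gives a 29.5 kcal/mol barrier above the minimum at the reactant end of the path, in electronic energy at ωB97X-D/def2-TZVP//B3LYP-D3(BJ)/def2-SVP in the gas phase. Does a surrounding medium change the climb? The barrier, counted from the reactant at its lowest located minimum, falls by 4.6 kcal/mol on the way from the gas phase into the SMD (solvation model based on density) continuum model of acetonitrile, at B3LYP-D3(BJ)/def2-SVP, in electronic energy. Where does the step end? The allenyl sulfone lies at a reaction energy of -16.7 kcal/mol between the minima at the two ends of the path, in electronic energy at ωB97X-D/def2-TZVP//B3LYP-D3(BJ)/def2-SVP in the gas phase.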